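For the reaction `CO[C:11]1=[CH:6][C@@H:8]2[C:9](=O)[O:3][C@H:7]1[C:1](C)=[C:10]2OC>>CO[c:11]1[cH:6][cH:8][c:10](OC)[c:1](C)[cH:7]1.O=[C:9]=[O:3]`, written for the methoxy member, and its three relatives, how does the group on C10 alter the barrier, and which other computed quantity goes along with it?

In every member a six-membered carbocycle, made of C11, C6, C8, C10, C1 and C7, is spanned by a lactone bridge between C8 and C7. The bridgehead C8 carries the carbonyl carbon C9, and the bridgehead C7 carries the oxygen O3. C11 bears a methoxy group and is double-bonded to C6. C1 bears a methyl group and is double-bonded to C10, and C10 is joined to C8. The group that varies therefore stands on an alkene carbon directly next to the bridgehead C8. The two bonds that break are C8-C9 and C7-O3, one at each bridgehead. The bridge leaves as carbon dioxide, and the carbocycle remains as a benzene ring.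

The members differ only in what C10 carries. The methoxy member `CO[C:11]1=[CH:6][C@@H:8]2[C:9](=O)[O:3][C@H:7]1[C:1](C)=[C:10]2OC` joins its group through oxygen, and the bromo member `CO[C:11]1=[CH:6][C@H:8]2[C:9](=O)[O:3][C@@H:7]1[C:1](C)=[C:10]2Br` has a bromine atom on C10. The methylthio member `CO[C:11]1=[CH:6][C@@H:8]2[C:9](=O)[O:3][C@H:7]1[C:1](C)=[C:10]2SC` joins its group through sulfur, and the trifluoromethyl member `CO[C:11]1=[CH:6][C@H:8]2[C:9](=O)[O:3][C@@H:7]1[C:1](C)=[C:10]2C(F)(F)F` through a carbon bearing three fluorine atoms. Methoxy and methylthio form a pair: each has a methyl group on the atom attached to C10.

The forecaster reasoned that the driving force would be the same in every member. It reasoned that the barriers would then depend on how the group on C10 would treat the transition state. The forecaster pictured negative character on the departing fragment and positive character spread over the ring carbons. A group able to donate into that system should lower the barrier, and a group pulling density out should raise it. The forecaster judged that sulfur would be the strongest stabilizer, and it expected that the methylthio member would have the lowest barrier. The forecaster reasoned that oxygen would keep its electrons more tightly, and the methoxy member should come second. The forecaster thought that bromine would be close to neutral, which should place the bromo member third. The purely withdrawing trifluoromethyl group should give the highest barrier of the four.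

In the calculation, barriers are counted from the reactant at its lowest located minimum; unless something else is named they are given in electronic energy, in the gas phase, at ωB97M-V/def2-TZVP//B3LYP-D3(BJ)/def2-SVP. The blind forecast that the barriers would rise in the order the methylthio member, the methoxy member, the bromo member and the trifluoromethyl member does not hold: in rising order of the barrier in electronic energy above the reactant at its lowest located minimum at ωB97M-V/def2-TZVP//B3LYP-D3(BJ)/def2-SVP in the gas phase: the methoxy member, 17.1 kcal/mol; the methylthio member, 20.3 kcal/mol; the bromo member, 23.1 kcal/mol; the trifluoromethyl member, 24.5 kcal/mol. The calculation gives a range of 7.4 kcal/mol between the lowest and the highest value of the barrier in electronic energy above the reactant at its lowest located minimum at ωB97M-V/def2-TZVP//B3LYP-D3(BJ)/def2-SVP in the gas phase in the series.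

The first quantity to compare is the reaction energy: in rising order of the reaction energy in electronic energy between the separate, relaxed molecules of the two sides at ωB97M-V/def2-TZVP//B3LYP-D3(BJ)/def2-SVP in the gas phase: the trifluoromethyl member, -42.4 kcal/mol, and the methoxy member, -42.2 kcal/mol, about the same; the bromo member, -41.1 kcal/mol; the methylthio member, -38.9 kcal/mol. Does the reaction energy go along with the barrier here?

Among the four members, in three of the five pairs that differ in both, the lower barrier in electronic energy above the reactant at its lowest located minimum at ωB97M-V/def2-TZVP//B3LYP-D3(BJ)/def2-SVP in the gas phase goes with the higher reaction energy between the separate, relaxed molecules of the two sides, in the other two with the lower: the two do not go one way together; in one further pair the barrier differs though the reaction energy does not.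

The next quantity concerns the two breaking bonds, and bond orders are Wiberg bond orders in the IAO basis and charges are IAO charges, at B3LYP-D3(BJ)/def2-SVP. For the carbon-carbon bond of the bridge, in rising order of the share of its change in bond order that C8-C9 has made at the transition state: the methoxy member, 19%, and the methylthio member, 20%, about the same; the bromo member, 27%, and the trifluoromethyl member, 29%, about the same. Does the barrier go along with the share of its change that C8-C9 has made?

Among the four members, in every pair that differs in both, the lower barrier in electronic energy above the reactant at its lowest located minimum at ωB97M-V/def2-TZVP//B3LYP-D3(BJ)/def2-SVP in the gas phase goes with the smaller share of its change in bond order that C8-C9 has made at the transition state; in two further pairs the barrier differs though that share does not.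

The other breaking bond is C7-O3. C7-O3 has made 50% of its change in bond order at the transition state of the methoxy member, and C7-O3 has made 52% of its change in bond order at the transition state of the bromo member. C7-O3 has made 51% of its change in bond order at the transition state of the methylthio member, and C7-O3 has made 51% of its change in bond order at the transition state of the trifluoromethyl member. Comparing the two breaking bonds within a member, C7-O3 is further along than C8-C9 at the transition state of the methoxy member, and at the transition state of the bromo member, C8-C9 is less advanced than C7-O3. In the remaining pair of members, at the transition state of the methylthio member, C7-O3 is further along than C8-C9, and at the transition state of the trifluoromethyl member, C8-C9 is less advanced than C7-O3.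

The bridgehead carbon next to the varied group comes next: in rising order of the charge on C8 at the transition state: the methoxy member, -0.20 e; the bromo member, -0.17 e, and the methylthio member, -0.17 e, and the trifluoromethyl member, -0.17 e, about the same. As for the place of the saddle point on the path, the transition state of the methoxy member is early, and the transition state of the bromo member is early. The transition state of the methylthio member is early, while the transition state of the trifluoromethyl member is central.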